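What changes in `CO[C@H:7]1[CH:5]=[C:4](C[Si](C)(C)C)[C:6]1=O>>CO/[CH:7]=[CH:5]/[C:4](C[Si](C)(C)C)=[C:6]=O`, and how high is the barrier for it?

One bond has to break: C6-C7, the ring bond between the carbonyl carbon C6 and C7, the carbon that bears the methoxy group. No new bond forms between atoms that were apart, and the other three changes are changes of order along the carbon skeleton. C6-C4 rises to a double bond. C5-C7 rises to a double bond. C4-C5 drops to a single bond.

Now look at the reactant as drawn. It is a four-membered ring ketone. Going round it, the atoms are C7, C5, C4 and C6. C7 carries a hydrogen and the methoxy group and is drawn as a stereocentre. C5 carries one hydrogen, and C4 carries the trimethylsilylmethyl group.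

Two curved arrows do the bookkeeping: the electron pair of C6-C7 moves into C5-C7, and the second pair of C4-C5 moves into C6-C4.

Read the product from the methoxy end. The oxygen sits on C7, C7 is double-bonded to C5, and C5 is single-bonded to C4. C4 keeps the trimethylsilylmethyl group and is double-bonded to C6, and C6 is double-bonded to its oxygen. C6 now has only two neighbours, so the open chain ends in a ketene unit. The C5-C7 double bond is drawn trans, with the methoxy group on one side and C4 on the other, and the stereocentre at C7 is gone. The methoxy group and the trimethylsilylmethyl group keep all their own bonds as drawn.

So much for what has to happen; how high is the pass from the ring to the open chain?

Energies are electronic, at B3LYP-D3(BJ)/def2-SVP; the barrier is counted from the minimum at the reactant end of the path; each number in a solvent rests on single points at the gas-phase geometries and is set against the gas phase; 0.5 kcal/mol or less counts as about the same. The calculation gives this ring opening a barrier of 23.4 kcal/mol in the gas phase. With the conductor-like model, acetonitrile leaves the barrier unchanged to the tenth of a kcal/mol; toluene leaves it unchanged to the tenth of a kcal/mol: both count as about the same as in the gas phase. With SMD, acetonitrile raises the barrier by 0.1 kcal/mol; toluene raises it by 0.1 kcal/mol: both count as about the same as in the gas phase. Which of the two continuum models is used, the conductor-like one or SMD, moves the barrier by no more than 0.5 kcal/mol for either solvent. By charge is meant the IAO charge. The labelled atoms are the carbons C4, C5, C6 and C7 of the ring as drawn, and at them C6-C7 breaks, C6-C4 and C5-C7 rise to double bonds, and C4-C5 drops to a single bond. Signs aside, the labelled atoms bear about as much charge at the transition state as at the reactant end of the path. Of every 100 steps computed alike whose labelled atoms bear about as much charge, signs aside, at the transition state, acetonitrile in the conductor-like model lowers the barrier in 48, leaves it about the same in 35 and raises it in 17: this step is one of the 35 with about the same barrier; in SMD acetonitrile leaves this step's barrier about the same.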